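How high is the barrier that takes the saturated ring of this molecule out of its resting shape? The case is drawn here: `[OH:11][CH2:3][C@@H:6]1[CH2:5][CH2:7][CH2:1][N:10]([c:4]2[n:8]c3n(c(c(cc3c[n:2]2)Oc2ccc(cc2F)F)=O)C)[CH2:9]1`. The moving part is the ring C1-C7-C5-C6-C9-N10, which is bonded through N10 to C4 of a pyrimidine ring and carries a hydroxymethyl group, through C3, on C6. The motion is a piperidine ring passing out of its chair. The ring begins as a chair and ends as a twist-boat. The chair is the one in which C3 on C6 is equatorial. Both geometries and energies were obtained with OrbMol v2, which is a neural network potential.

The forecaster, with only the drawing and the motion in hand, reasoned that the ring had to pass through a crest at which several torsions around C7, C5 and C6 were nearly eclipsed, as in an all-carbon ring of the same size. N10 struck the forecaster as no ordinary amine, its lone pair being shared with the electron-poor pyrimidine ring through C4, which left that centre nearly flat and the torsions about C1-N10 and C9-N10 soft. That softness, the forecaster judged, would take something off the crest as long as the flexing kept N10 in communication with the pyrimidine ring. The C3 group, moving toward an eclipsed or flagpole-like position on a carbon inside the twisting region, seemed to hand part of that saving back. A weak contact between the hydroxyl and a ring nitrogen seemed possible at the end of the step, though it would help the end point more than the crest, and the distant pyridone and difluorophenoxy parts were set aside as spectators. The forecaster therefore committed to a barrier slightly below that of the parent carbocycle.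

The zero is the first minimum, with gas-phase electronic energy, except where stated. The calculation finds a climb of 6.2 kcal/mol in electronic energy to the saddle point and 6.4 kcal/mol as the free energy of activation at 298 K (Grimme's treatment of low modes). The barrier is that of one starting conformer. For the barrier in electronic energy the forecast was 9.8 kcal/mol, 3.6 kcal/mol too high. The potential was trained to match ωB97M-V with def2-TZVPD. End minus start is -0.1 kcal/mol in electronic energy, too little to call one the lower. In free energy at 298 K, end minus start is 1.1 kcal/mol. The geometry along the path can be followed at N10 and around the ring. The sum of the three bond angles at N10 goes from about 355° in the chair to 360° at the top of the barrier and to about 360° in the twist-boat. The ring's puckering amplitude moves from 0.57 Å through 0.59 Å at the top of the barrier to 0.76 Å. The twist about C4-N10 (zero when flat) is about 5° at the top of the barrier. H11 is the hydroxyl hydrogen, and N8 is a pyrimidine nitrogen bonded to C4. H11···N8 measures 4.0 Å at the top of the barrier, against 5.3 Å in the chair and 2.0 Å in the twist-boat. The opposite chair lies beyond this step and was left out.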